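A: In `C[C:6](=[O:8])[N:9](C)[SiH2:3]C(F)F>>C/[C:6]([O:8][SiH2:3]C(F)F)=[N:9]\C` the bond Si3-O8 has to form and the bond Si3-N9 has to break.

B: So silicon changes its partner. What stays on Si3?

A: Two hydrogens and a difluoromethyl group, on both sides of the arrow.

B: How are N9 and O8 connected?

A: O8 and N9 are both bonded to C6, so Si3 passes between two atoms attached to one carbon.

B: Then C6 is where the bookkeeping happens. What does it carry on the left?

A: On the left C6 carries a double bond to O8, a single bond to N9 and a methyl group. The left side is an amide whose nitrogen bears a methyl group and the silyl group.

B: And on the right?

A: On the right C6 carries a single bond to O8, a double bond to N9 and the same methyl group, and O8 bears the silicon.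

B: So one bond to silicon is traded for another, and the double bond at C6 changes partner as well.

A: Yes: C6-O8 drops to a single bond and N9-C6 rises to a double bond in the same step.

B: Do any other bonds change?

A: None do: the methyl group on C6, the methyl group on N9 and the carbon-fluorine bonds of the difluoromethyl group stay as drawn.

B: Any formal charges to track?

A: None on either side. Both structures are drawn neutral and hold the same atoms, so this is a rearrangement of one molecule.

B: So one molecule goes in, one isomer comes out, and the path runs over one saddle point from the minimum at the amide end to the minimum at the other end.

A: Each number in a solvent rests on single points at the gas-phase geometries, in electronic energy at B3LYP-D3(BJ)/def2-SVP, and is set against the gas phase; the barrier is counted from the minimum at the reactant end of the path; up to 0.5 kcal/mol counts as about the same.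

B: The calculation finds a barrier of 13.3 kcal/mol in the gas phase.

A: The conductor-like model lowers the barrier by 0.6 kcal/mol in acetonitrile and lowers it by 0.4 kcal/mol in toluene: the second counts as about the same as in the gas phase.

B: SMD lowers the barrier by 1.1 kcal/mol in acetonitrile and lowers it by 0.4 kcal/mol in toluene: the second counts as about the same as in the gas phase.

A: Which of the two continuum models is used, the conductor-like one or SMD, moves the barrier by no more than 0.5 kcal/mol for either solvent.

B: By charge is meant the IAO charge.

A: The labelled atoms as drawn are the silicon Si3, the carbon C6, the oxygen O8 and the nitrogen N9; at them Si3-O8 forms, Si3-N9 breaks, N9-C6 rises to a double bond and C6-O8 drops to a single bond.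

B: The labelled atoms bear about as much charge, whatever its sign, at the transition state as at the reactant end of the path.

A: In every 100 steps computed alike whose labelled atoms bear about as much charge, signs aside, at the transition state, acetonitrile in the conductor-like model lowers the barrier in 48, raises it in 17 and leaves it about the same in 35: this step belongs to the 48 with the lower barrier; in SMD acetonitrile lowers this step's barrier.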